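`Fc1c(F)c(F)c([C:1]2=[CH:3][CH2:4][C:7](=[O:2])[CH2:9]2)c(F)c1F`

The structure as drawn is a five-membered ring of C1, C3, C4, C7 and C9. C1 carries the pentafluorophenyl group and is joined by a double bond to C3, which bears one hydrogen. C4 and C9 are methylene carbons, and each stands next to the ketone carbon C7, which carries O2. C4 is bonded to C3 and C9 to C1, so one methylene group separates the ketone carbon from the alkene on either side. The aryl ring is attached at C1, and its five fluorines sit on that ring, none of them on a reacting atom.

The drawn change runs from `[O:2]=[C:7]1[CH2:4][CH:3]=[C:1](c2c(F)c(F)c(F)c(F)c2F)[CH2:9]1` to carbon monoxide and the diene `[CH2:4]=[CH:3][C:1](=[CH2:9])c1c(F)c(F)c(F)c(F)c1F`. C4-C7 and C9-C7 break, C7 leaves with O2, and the four remaining ring carbons stay in one chain. C3-C4 and C1-C9 rise to double bonds, C3-C1 drops to a single bond, and C7-O2 rises to a triple bond.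

As drawn, from left to right, this step is a cheletropic loss of carbon monoxide from a cyclic ketone to a diene.

From these structures one would expect the two bonds to C7 to go in one concerted event, with no intermediate. The forecaster reasoned that the path should run from a single saddle point to the separated fragments. The forecaster thought the barrier should come from the loss of two bonds, and it reasoned that the gain from diene conjugation and the carbon-oxygen triple bond would arrive late. It reasoned that the pentafluorophenyl group on C1 should lower the barrier, since partial allylic character over C4, C3 and C1 would spread into the aryl ring. The forecaster expected C4-C7 to run slightly ahead of C9-C7. It reasoned that stretching C4-C7 would put the new orbital on C4 next to the C3-C1 double bond, and that this delocalization would reach the aryl ring. The forecaster judged that the transition state should be central, with the bonds to C7 lengthened and the carbon-oxygen bond yet to contract toward the triple bond.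

In what follows, barriers are counted from the minimum at the reactant end of the path; unless something else is named they are given in electronic energy, in the gas phase, at B3LYP-D3(BJ)/def2-SVP. Throughout, by bond order is meant the Wiberg bond order in the IAO basis.

Where along the path does the transition state lie? The transition state comes at 52% of the stretch of the path in which the bonds change. In the molecule at that saddle point, attention goes to the two bonds that hold C7 in the ring, and 52% into the stretch of the path in which the bonds change, the electronic energy at B3LYP-D3(BJ)/def2-SVP in the gas phase stands at 54.0 kcal/mol above the minimum at the reactant end of the path; C4-C7 is 2.19 Å long (bond order 0.37), C9-C7 is 2.07 Å long (0.44).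

The calculation gives a barrier of 54.0 kcal/mol in electronic energy above the minimum at the reactant end of the path at B3LYP-D3(BJ)/def2-SVP in the gas phase. Beside it stands a barrier of 55.6 kcal/mol in electronic energy above the minimum at the reactant end of the path at ωB97M-V/def2-TZVP//B3LYP-D3(BJ)/def2-SVP in the gas phase.

As for the height of the saddle point, the blind forecast of 46.0 kcal/mol for the barrier in electronic energy above the minimum at the reactant end of the path at B3LYP-D3(BJ)/def2-SVP in the gas phase lies 8.0 kcal/mol under the calculated value. Its place on the path: the blind forecast that the transition state would be central holds: judged by how far the bond changes have come, the transition state is central.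

Do the two bonds to C7 change together or one after the other? C4-C7 is half changed at 44% of the stretch of the path in which the bonds change, and C9-C7 is half changed at 49% of that stretch. The blind forecast that C4-C7 would change before C9-C7 along the path stays open: the calculation does not settle it. Concerning the shape of the path, the forecast that the path would run in one stage holds: the path runs in one stage.

Beyond the saddle point the eye stays on the same pair of bonds, and on how much of each is left. 98% into the stretch of the path in which the bonds change, the electronic energy at B3LYP-D3(BJ)/def2-SVP in the gas phase stands at 37.4 kcal/mol above the minimum at the reactant end of the path; C4-C7 is 2.72 Å long (bond order 0.05), C9-C7 is 2.65 Å long (0.06).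

At 98% of that stretch the path is not yet at its end: the energy there lies 6.7 kcal/mol above the minimum at the product end of the path. The step has a reaction energy of 30.7 kcal/mol in electronic energy between the minima at the two ends of the path at B3LYP-D3(BJ)/def2-SVP in the gas phase. This step's reaction energy is better taken from ωB97M-V/def2-TZVP, which on the same geometries gives +25.7 kcal/mol.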